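Which groups sit on the reacting atoms? The step is drawn as `O=Cc1cc[c:8]([O:9]/[CH:2]=[N:6]/c2ccccc2)cc1>>O=Cc1cc[c:8]([N:6](c2ccccc2)[CH:2]=[O:9])cc1`. On the left side, C8 is a carbon of a benzene ring with a formyl group para to it, and O9 is its partner outside the ring. O9 links that ring to C2, a carbon with one hydrogen. C2 is doubly bonded to N6, and N6 bears a phenyl group. No atom on either side carries a formal charge.

The step drawn here, read from left to right, is a Chapman rearrangement.

What is the molecule on each side? The reactant `O=Cc1cc[c:8]([O:9]/[CH:2]=[N:6]/c2ccccc2)cc1` is an aryl imidate, with O9 between the ring of C8 and the carbon-nitrogen double bond. The product `O=Cc1cc[c:8]([N:6]([CH:2]=[O:9])c2ccccc2)cc1` is a formamide and an isomer of the reactant. Its N6 carries three groups: the phenyl ring, the ring of C8, and C2, which has become a formyl carbon with O9 as its oxygen.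

Which bonds are new and which are gone? C8-N6 forms, and it joins the ring carbon to the nitrogen that already bears the phenyl group. C8-O9 breaks, and C8 passes from O9 to N6.

What becomes of the link between O9 and N6? O9-C2 rises to a double bond. C2-N6 drops to a single bond. O9 keeps C2 as its one partner, and C2 keeps its hydrogen.

The two levels differ in how the energy is computed, not in the structures: the geometries are those of B3LYP-D3(BJ)/def2-SVP; reaction energies are differences between the reactant and the product, each at its lowest located minimum; the energies are electronic, in the gas phase. At M06-2X/def2-TZVP this step's reaction energy is -16.1 kcal/mol; at ωB97M-V/def2-TZVP it is -17.5 kcal/mol: a shift of -1.4 kcal/mol. Among the 151 steps counted for this class, the same change of level shifts the reaction energy by -1.2 kcal/mol in the median, by -1.7 kcal/mol to -0.7 kcal/mol in eight of ten; among those counted, this step lies inside that span. For a further step in this class, the class's rule gives that step's reaction energy at ωB97M-V/def2-TZVP as the one at M06-2X/def2-TZVP less 1.2 kcal/mol; 0.5 kcal/mol is the margin (how far that span reaches from its median); that margin is on the change of level alone. Worked on this step, -16.1 kcal/mol less 1.2 kcal/mol makes -17.3 kcal/mol, against -17.5 kcal/mol at ωB97M-V/def2-TZVP; the difference, 0.2 kcal/mol, is inside the margin.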